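Straight from the drawing of `NC[CH:2](C[CH:6]=[O:3])[OH:4]>>NC[C:2](C[CH2:6][OH:3])=[O:4]`: a hydroxyl group and an aminomethyl group sit on C2, and an aldehyde group lies one methylene away from it. A class here gathers steps in which the same bonds change; in this step a carbon-hydrogen bond forms, a hydrogen-oxygen bond forms, a carbon-hydrogen bond breaks, a hydrogen-oxygen bond breaks, a carbon-oxygen single bond becomes a double bond and a carbon-oxygen double bond becomes a single bond; its fellow members are steps that start from one molecule, from two public data sets, recomputed here. The sorting looks at the changing bonds and at which of them share an atom, at nothing beyond in the molecule; the members hold up to 10 non-hydrogen atoms.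

The reactant is a neutral open chain of four carbons, with the amine nitrogen at one end and the aldehyde at the other. C2 bears H2, the hydroxyl oxygen O4 with its H4, the aminomethyl group and the methylene that links it to C6. C6 bears its own aldehyde hydrogen and the doubly bonded O3. Two hydrogens change their atoms in this step. H2 passes from C2 to C6: C2-H2 breaks and C6-H2 forms. H4 passes from O4 to O3: O4-H4 breaks and O3-H4 forms. C2-O4 rises to a double bond and C6-O3 drops to a single bond. At the saddle point the reacting atoms C2, H2, C6, O3, H4 and O4 form a ring of six atoms. What is new in the product is a ketone at C2, with O4 as its carbonyl oxygen, and a primary alcohol at C6, which now bears the former H2 and a hydroxyl group made of O3 and the former H4.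

Barriers from the minimum at the reactant end of the path, in electronic energy, in the gas phase, on geometries optimised at B3LYP-D3(BJ)/def2-SVP. The barrier of this step: 53.9 kcal/mol at B3LYP-D3(BJ)/def2-SVP; 56.2 kcal/mol at ωB97M-V/def2-TZVP; the move, +2.3 kcal/mol. Of its class 80 steps are computed alike: for them that move has a median of +3.2 kcal/mol, and eight of ten lie between +1.9 kcal/mol and +5.4 kcal/mol: this step lies inside that span. The barrier at ωB97M-V/def2-TZVP of a next step computed alike is estimated by its barrier at B3LYP-D3(BJ)/def2-SVP with the class's median added, give or take 2.2 kcal/mol: the sum lay that near in eight of ten or more of the steps counted. This step's own barriers, 53.9 kcal/mol at B3LYP-D3(BJ)/def2-SVP and 56.2 kcal/mol at ωB97M-V/def2-TZVP, differ by 2.3 kcal/mol; once the median is added the distance is 0.9 kcal/mol (the sum: 57.1 kcal/mol): within the allowance. This step belongs to the 80 steps counted.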